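Picture somebody who has only the drawn structures of `C[CH2:9][CH2:4][Se@:6](C)=[O:2]>>C[CH:9]=[CH2:4].C[Se:6][OH:2]` in front of them. The forecaster thought at once of a ring. Can you see it too? Count the reacting atoms: O2, Se6, C4, C9 and H9, five in all. H9 sits on C9, and O2 sits on Se6. H9-O2 forms, H9-C9 breaks and C4-Se6 breaks, and out come `C=CC` and `C[Se]O`.

How high would the climb be? The forecaster reasoned that the oxygen on selenium should be a strong base. It reasoned that the bond from carbon to selenium should be long and weak. The forecaster held that the methyl group on C9 would help that carbon carry whatever character builds up on the way. The forecaster concluded that the barrier should be low for an elimination.

What about the geometry at the top? The forecaster expected C4-Se6 to be stretched appreciably while still holding. It expected the hydrogen to be roughly midway in its transfer. The forecaster argued that making and breaking would both be partly advanced, and that the saddle point should therefore be central.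

Now you turn to the calculation, geometry to begin with. The saddle point it finds has H9-O2 at 1.31 Å and H9-C9 at 1.31 Å and C4-Se6 at 2.49 Å at the transition state. For scale, the path starts from an H9-C9 distance of 1.10 Å at the reactant end of the path and a C4-Se6 distance of 2.02 Å. What moves at the top of the path? The calculation gives a single imaginary frequency of 997i cm-1, and of the stretching of the three forming and breaking bonds in the imaginary mode, H9-O2 makes up 53%. For the other bond to hydrogen, of the stretching of the three forming and breaking bonds in the imaginary mode, H9-C9 makes up 47%.

How far have the bonds changed? A word on terms for you: by bond order is meant the Wiberg bond order in the IAO basis, by charge the IAO charge, at B3LYP-D3(BJ)/def2-SVP. By that count, on average the three forming and breaking bonds stand at 47% of their change in bond order at the transition state. The calculation also gives a synchronicity of 0.98 at the transition state, and along the path the bonds change in one stage. For the two breaking bonds, the bond order of H9-C9 at the transition state, 0.50, and that of C4-Se6, 0.46, are about the same. Between the two carbons the calculation finds a bond order of 1.34 for C9-C4 at the transition state.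

Then the energy, and you need a convention here: unless something else is named, an energy here is an electronic energy at B3LYP-D3(BJ)/def2-TZVP on geometries from B3LYP-D3(BJ)/def2-SVP in the gas phase, and a barrier is counted from the reactant at its lowest located minimum. The calculation gives a 21.2 kcal/mol barrier in electronic energy above the reactant at its lowest located minimum at B3LYP-D3(BJ)/def2-TZVP//B3LYP-D3(BJ)/def2-SVP in the gas phase. For the two sides of the equation it gives a reaction energy of 1.3 kcal/mol in electronic energy between the separate, relaxed molecules of the two sides at B3LYP-D3(BJ)/def2-TZVP//B3LYP-D3(BJ)/def2-SVP in the gas phase.

Now you can go through the guesses one at a time. On the height of the climb, the blind forecast of 19.0 kcal/mol for the barrier in electronic energy above the reactant at its lowest located minimum at B3LYP-D3(BJ)/def2-TZVP//B3LYP-D3(BJ)/def2-SVP in the gas phase came out 2.2 kcal/mol too low. On the bond from carbon to hydrogen, the blind forecast of 1.35 Å for H9-C9 at the transition state came out 0.04 Å too long, which counts as a hit. On the bond to selenium, the forecast of 2.35 Å for C4-Se6 came out 0.14 Å too short, which counts as a hit. On the place of the saddle point along the way, the blind forecast that the transition state would be central holds: the transition state is central.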